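Look at what sits on the reacting atoms in `CCC(=O)C[N:3](C)C.[CH3:8][Br:1]>>CCC(=O)C[N+:3](C)(C)[CH3:8].[Br-:1]`. N3 carries two methyl groups and a methylene. That methylene stands between N3 and the ketone carbon, so the carbonyl is one carbon removed from the nitrogen. On the far side of the ketone you find an ethyl group. C8 is a methyl carbon, bonded to three hydrogens and to Br1. What must change? N3-C8 forms and C8-Br1 breaks. On the right of the drawing, N3 has four carbons attached and a formal positive charge: three methyl groups, counting C8, and the methylene. Br1 stands alone as bromide. As drawn, from left to right, this step is a Menshutkin reaction (an amine with an alkyl halide).

What would you make of these drawings with no computer at hand? Let us follow a forecaster who saw only the structures. The forecaster reasoned that the ketone would withdraw some electron density from the nitrogen. The forecaster concluded that this would make N3 a slightly weaker nucleophile, so the barrier should be somewhat raised. The forecaster pictured the forming and the breaking bond running in step, with neither clearly leading. It reasoned that the charge separation would need the continuum, so the transition state should sit at the centre of the path. The forecaster expected a single transition state with no hidden intermediate, so the path should run in one stage.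

Now let the calculation speak. Barriers are counted from the complex of the two partners; unless something else is named they are given in electronic energy, in a conductor-like polarizable continuum model of acetonitrile, at B3LYP-D3(BJ)/ma-def2-SVP (with p functions on hydrogen); the geometries were optimised in that medium too. The bond orders are of Wiberg's kind, in the IAO basis and the charges are IAO charges.

Walk with me along the path, and keep your eyes on N3, C8 and Br1. 2% into the stretch of the path in which the bonds change, the electronic energy at B3LYP-D3(BJ)/ma-def2-SVP (with p functions on hydrogen) in a conductor-like polarizable continuum model of acetonitrile stands at 2.2 kcal/mol above the complex of the two partners; N3-C8 is 2.57 Å long (bond order 0.07), C8-Br1 is 2.05 Å long (0.90).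

Where does the transition state lie? The transition state comes at 36% of the stretch of the path in which the bonds change. The blind forecast that the transition state would be central does not hold: the two forming and breaking bonds have made 35% of their change in bond order at the transition state, on average: by that measure (under 40% early, over 60% late) it is early; where it lies on the way, in per cent of the stretch, is another measure.

How high is that saddle point? One answer is an 11.3 kcal/mol barrier in electronic energy above the complex of the two partners at ωB97M-V/def2-TZVP//B3LYP-D3(BJ)/ma-def2-SVP (with p functions on hydrogen) in a conductor-like polarizable continuum model of acetonitrile. Right beside it stands a 7.0 kcal/mol barrier in electronic energy above the complex of the two partners at B3LYP-D3(BJ)/ma-def2-SVP (with p functions on hydrogen) in a conductor-like polarizable continuum model of acetonitrile. The blind forecast of 20.0 kcal/mol for the barrier in electronic energy above the complex of the two partners at B3LYP-D3(BJ)/ma-def2-SVP (with p functions on hydrogen) in a conductor-like polarizable continuum model of acetonitrile was 13.0 kcal/mol too high.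

Now look again at N3-C8 and C8-Br1. 48% into the stretch of the path in which the bonds change, the electronic energy at B3LYP-D3(BJ)/ma-def2-SVP (with p functions on hydrogen) in a conductor-like polarizable continuum model of acetonitrile stands at 5.8 kcal/mol above the complex of the two partners; N3-C8 is 2.10 Å long (bond order 0.43), C8-Br1 is 2.45 Å long (0.44). At 48% of that stretch the path is not yet at its end: the energy there lies 32.3 kcal/mol above the minimum at the product end of the path. Here the calculation gives a reaction energy in electronic energy between the minima at the two ends of the path at B3LYP-D3(BJ)/ma-def2-SVP (with p functions on hydrogen) in a conductor-like polarizable continuum model of acetonitrile that comes to -26.5 kcal/mol.

Do the two bonds change together or one after the other? The blind forecast that the two bonds would change together along the path is left without a verdict here. And the shape of the path? The forecast that the path would run in one stage holds: the path has a single stage.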